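Start with the groups, in this drawing: `C[C:2](=[CH2:9])[CH:8]=[O:7].c1coc([CH:3]=[CH2:4])c1>>C[C:2]1=[CH:8][O:7][CH2:4][C@@H:3](c2ccco2)[CH2:9]1`. C2 carries a methyl group and is bonded to the methylene end C9 and to the aldehyde carbon C8, which is double-bonded to O7. C3 carries a furan ring, and C4 is the methylene end of its vinyl group. The step drawn here, read from left to right, is a hetero-Diels-Alder reaction of a heterodiene with an alkene. What has to change? Two bonds form, C9-C3 and O7-C4. C2-C8 rises to a double bond, and C9-C2, C8-O7 and C3-C4 each drop to a single bond. The drawn product has a six-membered ring.

What barrier should you look for from these structures alone? The forecaster reasoned that the aldehyde would take electrons from the vinyl group. It reasoned that the furan ring would push density toward C4. The forecaster expected the methyl group on C2 to nudge the barrier up slightly. The forecaster judged that the activated vinyl partner should bring the barrier down against a simple alkene. And the energy of the whole step? The forecaster reasoned that two pi bonds would be traded for two single bonds, one of them a strong carbon-oxygen bond. The forecaster argued that the strong carbonyl pi bond would be lost and that the conjugation of the vinyl group with the furan ring would be given up. It concluded that these losses would trim the energy release.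

So how high is the barrier? Here the level is ωB97M-V/def2-TZVP//B3LYP-D3(BJ)/def2-SVP in the gas phase, energies are told in electronic energy and a barrier is measured from the separated molecules, save where something else is named. The calculation arrives at a 27.1 kcal/mol barrier in electronic energy above the separated molecules at ωB97M-V/def2-TZVP//B3LYP-D3(BJ)/def2-SVP in the gas phase. The blind forecast of 21.0 kcal/mol for the barrier in electronic energy above the separated molecules at ωB97M-V/def2-TZVP//B3LYP-D3(BJ)/def2-SVP in the gas phase came out 6.1 kcal/mol too low.

Where do you start counting? The two partners also form a complex at the reactant end of the path, a starting point of its own. Count from there and you get a 28.8 kcal/mol barrier in electronic energy above the complex of the two partners at ωB97M-V/def2-TZVP//B3LYP-D3(BJ)/def2-SVP in the gas phase. How far apart do the two zeros lie? Counted from the complex of the two partners the barrier in electronic energy at B3LYP-D3(BJ)/def2-SVP in the gas phase is 3.4 kcal/mol higher than counted from the separated molecules. One caution: in a basis of this size each partner borrows the other's basis functions once the two are close, which lowers the complex and the transition state by a few kcal/mol against the separated molecules (basis-set superposition).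

Now keep the geometries and change the level. With the saddle point and the minima on both sides kept as optimised at B3LYP-D3(BJ)/def2-SVP, the barrier in electronic energy above the separated molecules in the gas phase comes to 21.1 kcal/mol at B3LYP-D3(BJ)/def2-SVP, 20.2 kcal/mol at B3LYP-D3(BJ)/6-31G(d), 23.2 kcal/mol at M06-2X/6-31G(d), 21.9 kcal/mol at PBE0-D3(BJ)/def2-TZVP and 27.1 kcal/mol at ωB97M-V/def2-TZVP. You can set three of these against the geometry's own level. Going from B3LYP-D3(BJ)/def2-SVP to B3LYP-D3(BJ)/6-31G(d)//B3LYP-D3(BJ)/def2-SVP, in electronic energy in the gas phase, moves the barrier, counted from the separated molecules, by 0.9 kcal/mol: the two values count as about the same. Next, going from B3LYP-D3(BJ)/def2-SVP to M06-2X/6-31G(d)//B3LYP-D3(BJ)/def2-SVP, in electronic energy in the gas phase, raises the barrier, counted from the separated molecules, by 2.1 kcal/mol. Finally, going from B3LYP-D3(BJ)/def2-SVP to PBE0-D3(BJ)/def2-TZVP//B3LYP-D3(BJ)/def2-SVP, in electronic energy in the gas phase, moves the barrier, counted from the separated molecules, by 0.8 kcal/mol: the two values count as about the same.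

Where does the step lead? The path ends at a reaction energy that comes to -24.3 kcal/mol in electronic energy between the minima at the two ends of the path at ωB97M-V/def2-TZVP//B3LYP-D3(BJ)/def2-SVP in the gas phase. The same path shows a reaction energy that comes to -21.8 kcal/mol in electronic energy between the minima at the two ends of the path at B3LYP-D3(BJ)/def2-SVP in the gas phase. The step has a reaction energy that comes to -26.0 kcal/mol in electronic energy between the separate, relaxed molecules of the two sides at ωB97M-V/def2-TZVP//B3LYP-D3(BJ)/def2-SVP in the gas phase. The blind forecast of -19.0 kcal/mol for the reaction energy in electronic energy between the separate, relaxed molecules of the two sides at ωB97M-V/def2-TZVP//B3LYP-D3(BJ)/def2-SVP in the gas phase came out 7.0 kcal/mol too high.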